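`C=[C:9](N=[C:4]=[NH:1])[C:2](C)=O`

Which bonds change in this step of one molecule, and what barrier does the step have by two calculations on one set of geometries?

On C9 of the reactant sit a terminal methylene group, the acetyl group through its carbonyl carbon C2, and a nitrogen that leads to the carbodiimide carbon C4, whose other neighbour is N1, a nitrogen bearing one hydrogen. The step as drawn is `C=[C:9](N=[C:4]=[NH:1])[C:2](C)=O>>C=[C:9]1N=[C:4]1[NH:1][C:2](C)=O`. A carbon-carbon bond forms, a carbon-nitrogen bond forms, a carbon-carbon bond breaks and a carbon-nitrogen double bond becomes a single bond: this step and the other members of its class, steps that start from one molecule, taken from a public data set and computed anew, share this pattern of bonds. Membership goes by the changing bonds and by which of them share an atom, not by what else the molecule bears; the largest member has 10 non-hydrogen atoms.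

C2 is bonded to a methyl group, the carbonyl oxygen and C9, and C4 bears no hydrogen, only its two double bonds to nitrogen. The acetyl group passes from carbon to nitrogen: C2-C9 breaks and C2-N1 forms. C9-C4 forms across the nitrogen that links these two carbons, and N1-C4 drops to a single bond. At the saddle point the reacting atoms C9, C4, N1 and C2 form a ring of four atoms. The product `C=[C:9]1N=[C:4]1[NH:1][C:2](C)=O` has a new ring of three atoms, made of C9, the unlabelled nitrogen and C4. In it C9 bears the methylene group outside the ring, C4 bears N1, and N1 is now an amide nitrogen with C2 as its carbonyl carbon.

Electronic energies in the gas phase, barriers from the minimum at the reactant end of the path; both levels on geometries from B3LYP-D3(BJ)/def2-SVP. At M06-2X/def2-TZVP this step's barrier is 84.7 kcal/mol, at ωB97M-V/def2-TZVP 86.0 kcal/mol: a move by +1.3 kcal/mol. That move has a median of +0.7 kcal/mol in its class (101 steps computed alike) and runs from -1.2 kcal/mol to +2.2 kcal/mol in eight of ten: this step lies inside that span. Here the allowance outweighs the class's median move, +0.7 kcal/mol; for a next step computed alike expect the barrier at ωB97M-V/def2-TZVP within 1.9 kcal/mol of its barrier at M06-2X/def2-TZVP plus the class's median: it held in eight of ten or more of these steps. With nothing added this step's barriers at M06-2X/def2-TZVP and at ωB97M-V/def2-TZVP lie 1.3 kcal/mol apart; the class's median added gives a sum of 85.4 kcal/mol, 0.6 kcal/mol away: within the allowance. The 101 steps counted include this step.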